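`C[C:9](=O)[O:5]O[C:6](N)=[O:1]`

Start with the ring of atoms in which the bonds change: at the saddle point it has four members, C9, O5, C6 and O1. The step with its labels: `C[C:9](=O)[O:5]O[C:6](N)=[O:1]>>C[C:9](=O)[O:1][C:6]1(N)O[O:5]1`. What changes in this step is this: two carbon-oxygen bonds form, a carbon-oxygen bond breaks and a carbon-oxygen double bond becomes a single bond; the class of this step holds steps that start from one molecule, taken from two public data sets and computed anew, that share one pattern of such changes with it. The class takes in which changing bonds share an atom and leaves out all else in a structure; in size the members go up to 10 non-hydrogen atoms.

The reactant is an open-chain peroxide with an acyl carbon at each end of the oxygen-oxygen bond. At one end sits C9, which carries a methyl group, a carbonyl oxygen and O5, the peroxide oxygen on that side. At the other end sits C6, which carries an amino group, a double bond to O1 and the second peroxide oxygen, which has no label. Note to self: O1 is the carbonyl oxygen on C6, and the carbonyl oxygen on C9 is a different atom. Now the changes. C9-O5 breaks and C6-O5 forms. C9-O1 forms, and C6-O1 drops to a single bond. The product has a new three-membered ring made of C6, O5 and the unlabelled peroxide oxygen. C6 now bears the amino group, O1 and both ring oxygens, and O1 is the single-bonded ester oxygen bridging C6 and C9.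

The two barriers are taken from the minimum at the reactant end of the path; one level serves throughout, B3LYP-D3(BJ)/def2-SVP in the gas phase, for geometries and harmonic frequencies too; in this class one molecule passes through the saddle point. At absolute zero the vibrations still hold energy, the zero-point energy; its change up to the saddle point corrects the electronic barrier. With zero-point energy the barrier of this step reads 52.5 kcal/mol, in electronic energy 53.4 kcal/mol: they differ by the correction, -0.9 kcal/mol. 65 steps counted for the class: a median correction of -1.8 kcal/mol, four in five between -3.2 kcal/mol and -1.1 kcal/mol; this step's correction lies over that range. For a further step of the class: its electronic barrier less 1.8 kcal/mol, margin 1.4 kcal/mol: enough in at least four of five counted steps. Applied here the rule yields 51.6 kcal/mol, the calculation 52.5 kcal/mol; that leaves 0.9 kcal/mol, which is inside the margin; the margin is the greater distance from the median to an end of the range, so a step past the end nearer the median may still fall inside it.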